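`c1coc([C:2]2=[CH:1][CH2:9][N:5]=[N:4][CH2:8]2)c1>>c1coc([C:2]([CH:1]=[CH2:9])=[CH2:8])c1.[N:4]#[N:5]`

`[CH:1]1=[CH:2][CH2:8][N:4]=[N:5][CH2:9]1>>[CH:1]([CH:2]=[CH2:8])=[CH2:9].[N:4]#[N:5]`

One class holds both reactions shown: taken from left to right as drawn, either one is a retro-Diels-Alder loss of dinitrogen from a 3,6-dihydropyridazine to a diene.

The single change between the two structures is the group on C2: the 2-furyl member bears a 2-furyl group there, the hydrogen member a hydrogen atom. The left-hand side of each reaction is one molecule, a six-membered ring running C1, C2, C8, N4, N5, C9 and back to C1, with double bonds at C2-C1 and N5-N4 and with C8 and C9 as its two methylene carbons. The right-hand side of each holds two molecules: dinitrogen, made of N4 and N5, and an open-chain diene with the carbon sequence C8, C2, C1, C9. The same bonds change in both members. C8-N4 breaks and C9-N5 breaks. C8-C2 rises to a double bond, C1-C9 rises to a double bond, N5-N4 rises to a triple bond, and C2-C1 drops to a single bond. On each side of each reaction the changed group stands on C2, itself an atom whose bonds change. C8 and C1 are the neighbours of C2; C9 and the two nitrogen atoms lie further off.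

One definition serves both members: right-hand side less left-hand side, taken between the separate, relaxed molecules of the two sides; the four reaction energies are computed at B3LYP-D3(BJ)/def2-SVP for the gas phase; reactants and products keep the structures optimised at B3LYP-D3(BJ)/def2-SVP, where their harmonic frequencies are computed as well; lower means further towards the negative; at 1.0 kcal/mol or less apart, two reaction energies are too close to call; zero-point correction means adding, for each molecule, the energy that its harmonic vibrations keep at absolute zero. The 2-furyl member has a reaction energy of -28.0 kcal/mol in electronic energy, the hydrogen member one of -32.3 kcal/mol: a difference of 4.3 kcal/mol, and the hydrogen member lies lower. In the zero-point-corrected energy, -32.0 kcal/mol is computed as the reaction energy of the 2-furyl member, -36.7 kcal/mol as that of the hydrogen member, so that the hydrogen member lies 4.7 kcal/mol lower. On paper, the hydrogen member's reaction forwards and the 2-furyl member's backwards add up to an exchange, whose energy is the hydrogen member's reaction energy less the 2-furyl member's. The shifts from electronic energy to the zero-point-corrected energy are -4.0 kcal/mol (the 2-furyl member) and -4.4 kcal/mol (the hydrogen member); the difference between the two changes by 0.4 kcal/mol, from -4.3 kcal/mol to -4.7 kcal/mol. The count for this class covers 315 pairs built from 253 reactions: the median sizes are 4.0 kcal/mol for the shift of a reaction energy and 0.2 kcal/mol for the change of a difference; in eight pairs out of ten the change stays at 0.4 kcal/mol or less; a lower member can be named in electronic energy in 240 pairs: in the zero-point-corrected energy the same member is lower in 230, the other in none, and the call is too close in 10; this pair is part of that count. On a further pair from this class, no correction is applied: the difference in electronic energy is taken over in the zero-point-corrected energy, and eight times out of ten that misses by 0.4 kcal/mol or less; the ranking is kept in 230 of 240 ranked pairs; the 0.2 kcal/mol of a difference compares with 4.0 kcal/mol for a reaction energy on its own: at least double; the counts compare one setting with the other and give no verdict on the harmonic treatment. For this pair the rule is off by 0.4 kcal/mol, a miss within the 0.4 kcal/mol that covers eight pairs in ten; in electronic energy as in the zero-point-corrected energy, the lower reaction energy belongs to the hydrogen member.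

How often such an estimate holds was counted on some computed cases of the class; for further cases it may hold less often.

On the same geometries the more reliable ωB97M-V/def2-TZVP gives electronic reaction energies of -33.6 kcal/mol for the 2-furyl member and -37.0 kcal/mol for the hydrogen member.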